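`Cl[C:8]#[N+:5][N-:2]c1ccccc1.COC(=O)[CH:6]=[CH2:1]`

The question is what exchanging the group on C6 does to the barrier and the transition state of this ring closure.

Both reactions share the partner `Cl[C:8]#[N+:5][N-:2]c1ccccc1`, and in both the alkene carbons C6 and C1 end up in a five-membered ring with C8, N5 and N2, as drawn here for the methoxycarbonyl member: `Cl[C:8]#[N+:5][N-:2]c1ccccc1.COC(=O)[CH:6]=[CH2:1]>>COC(=O)[C@@H:6]1[C:8](Cl)=[N:5][N:2](c2ccccc2)[CH2:1]1`. Two bonds form, C8-C6 and N2-C1, while C6-C1 drops to a single bond and C8-N5 drops from a triple to a double bond. The acetoxy member draws the same bonds from `C=COC(C)=O`.

The one change is the group on C6, and C6 is one end of the new bond C8-C6. The methoxycarbonyl member, `[CH2:1]=[CH:6]C(=O)OC`, carries this group through its carbonyl carbon, the acetoxy member through an oxygen atom. How high is the barrier in each member? And what happens at C8-C6, on the carbon with the group, and at N2-C1, on the other alkene carbon?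

For the energies, unless something else is named, barriers are counted from the separated molecules and given in electronic energy, in the gas phase, at ωB97M-V/def2-TZVP//B3LYP-D3(BJ)/def2-SVP. In the calculation, going from the methoxycarbonyl member to the acetoxy member raises the barrier in electronic energy above the separated molecules at ωB97M-V/def2-TZVP//B3LYP-D3(BJ)/def2-SVP in the gas phase by 3.9 kcal/mol, from 0.3 kcal/mol to 4.2 kcal/mol.

For the transition states, charges are IAO charges and bond orders are Wiberg bond orders in the IAO basis, at B3LYP-D3(BJ)/def2-SVP. In each member the reacting atoms form a ring of five atoms. Starting at C6: how far has C8-C6 come, and how far N2-C1? N2-C1 and C8-C6 are about equally far along at the transition state of the methoxycarbonyl member. Across the pair, the two members are about the same in the share of its change in bond order that C8-C6 has made, the share of its change in bond order that N2-C1 has made, the charge on C8 and the charge on N2, all at the transition state. On the position along the path, the transition state is early in both members.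

Where does the step end? Each product is a ring with chlorine on C8 and the group on C6, and the reaction energy in electronic energy between the separate, relaxed molecules of the two sides at ωB97M-V/def2-TZVP//B3LYP-D3(BJ)/def2-SVP in the gas phase for the methoxycarbonyl member, -73.6 kcal/mol, and that for the acetoxy member, -74.1 kcal/mol, are about the same.

Back to the transition states and the two alkene carbons. On C6, the charge on C6 at the transition state of the acetoxy member, 0.04 e, is more positive than that at the transition state of the methoxycarbonyl member, -0.20 e. On C1, the charge on C1 at the transition state of the acetoxy member, -0.30 e, is more negative than that at the transition state of the methoxycarbonyl member, -0.24 e.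

Does the charge on C1 go along with the barrier here?

In this pair the lower barrier in electronic energy above the separated molecules at ωB97M-V/def2-TZVP//B3LYP-D3(BJ)/def2-SVP in the gas phase goes with the less negative charge on C1 at the transition state.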